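How far along its path does the saddle point of this ring opening lie, and where does that stand among steps of its class?

Start with the drawing, `C[C@H:2]1[O:3][CH:6]=[C:4]1Oc1ccccc1>>C/[CH:2]=[C:4](\Oc1ccccc1)[CH:6]=[O:3]`, and take the reacting atoms one at a time. C2 carries a methyl group and a hydrogen, and it is bonded to O3 and C4. C4 carries the phenoxy group, attached through the phenoxy oxygen, and it is bonded to C2 by a single bond and to C6 by a double bond. C6 carries a hydrogen and is bonded to O3 as well. O3 carries no group at all: its two bonds go to C2 and C6. The methyl group stands on a carbon bonded to the ring oxygen, and the phenoxy group on the ring carbon next to it. C2 is also a stereocentre as drawn, with four different neighbours: the methyl carbon, a hydrogen, O3 and C4. The reactant is a ring of four atoms, and the product is an open chain whose one ring is the phenyl ring of the phenoxy group.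

The step drawn here, read from left to right, is a four-electron ring opening of a 2H-oxete.

Now go round the ring bond by bond. Each of its four bonds changes. O3-C2 breaks, and that is the one bond lost in the step. O3-C6 rises to a double bond. C6 and O3 are the carbon and oxygen of an aldehyde in the product. C4-C2 rises to a double bond. C6-C4 drops to a single bond. Among these four changes, none joins two atoms that were unbonded in the reactant. The groups stay where they were: the methyl group and the hydrogen on C2, the phenoxy group on C4, the hydrogen on C6. Read along the product from the methyl end, the atoms run methyl carbon, C2, C4, C6, O3. C2, a stereocentre in the reactant, is a doubly bonded carbon in the product, and the C6-C4 single bond stands between the two double bonds.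

Where on the path between these two structures does the saddle point stand?

A bond's progress is the share made of its change in Wiberg bond order from end to end of the path; the energies, electronic, in the gas phase, at B3LYP-D3(BJ)/def2-SVP, count from the minimum at the reactant end of the path. The barrier comes to 23.4 kcal/mol, the reaction energy to -32.1 kcal/mol. At the saddle point O3-C2 measures 1.96 Å (bond order 0.55). The breaking bond has come 43% of its way at the saddle point; the 209 steps of its class computed alike show a median of 48%, eight of ten between 45% and 57%: this step lies under the lower end of that span. These steps split at their median reaction energy, -27.6 kcal/mol: the more downhill half has its saddle points at a median of 48%, the other half at 50%: 2 points apart, the more downhill half the less far along, but step by step the tie is weak (a correlation of +0.23 between reaction energy and progress; under +0.50): in this class the two halves do not part clearly; this step is of the more downhill half. Beside two other classes computed alike, from the most downhill on, each with its median reaction energy and the median of how far the bonds have come at its saddle points: a Diels-Alder reaction with an alkyne as the dienophile, 78 steps: -54.9 kcal/mol, 29%; this step's class, 209 steps: -27.6 kcal/mol, 48%; a loss of dinitrogen from a 2,5-disubstituted tetrazole to a nitrile imine, 74 steps: +20.4 kcal/mol, 68%. Eight of ten or more of the steps of this step's class keep within 9 points of its median; allow for as much on a next step of the class.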